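In the reaction `C[n:2]1[n:7][n:9][c:1](-c2ccc(-c3ccccc3F)cc2)[n:4]1>>C[N-:2][N+:4]#[C:1]c1ccc(-c2ccccc2F)cc1.[N:7]#[N:9]`, a methyl group sits on the ring nitrogen N2 and an aryl group on the ring carbon C1, and these are the two substituents of the reactant. The step drawn here, read from left to right, is a loss of dinitrogen from a 2,5-disubstituted tetrazole to a nitrile imine. The reactant `C[n:2]1[n:7][n:9][c:1](-c2ccc(-c3ccccc3F)cc2)[n:4]1` is built around a five-membered ring of four nitrogen atoms and one carbon atom. Read round the ring from the carbon, the sequence is C1, N9, N7, N2, N4, with N4 bonded back to C1. N2 therefore stands between N7 and N4, and C1 stands between N9 and N4. N4, N7 and N9 carry no substituent. The aryl group on C1 is a para-disubstituted benzene ring: one of its carbons is bonded to C1, and the carbon opposite carries a second benzene ring. That outer ring bears a fluorine atom on the carbon next to the bond between the two rings. Two bonds of the five-membered ring break in this step: C1-N9 and N2-N7. Their loss opens the ring and sets free the neighbouring pair N7 and N9 as the separate molecule `[N:7]#[N:9]`, in which N7-N9 is a triple bond. The other three ring atoms stay joined as an open chain in `C[N-:2][N+:4]#[C:1]c1ccc(-c2ccccc2F)cc1`: C1-N4 is drawn there as a triple bond, C1 bears the aryl group, N4 bears a formal positive charge, and N2 bears the methyl group and a formal negative charge. The bonds to the methyl group and to the aryl group stay in place. The geometries come from B3LYP-D3(BJ)/def2-SVP; the barriers, electronic energies in the gas phase, count from the reactant at its lowest located minimum. This step's barrier is 44.0 kcal/mol at B3LYP-D3(BJ)/def2-SVP and 40.3 kcal/mol at B3LYP-D3(BJ)/def2-TZVP: it moves by -3.7 kcal/mol. Eight of ten of the 171 steps of its class computed alike show a move between -3.8 kcal/mol and -3.1 kcal/mol, with a median of -3.5 kcal/mol: this step lies inside that span. What to allow for on a next step of this class computed alike: 0.4 kcal/mol around the barrier at B3LYP-D3(BJ)/def2-SVP with the class's median added, as in eight of ten or more of these steps. For this step the sum is 40.5 kcal/mol and the barrier at B3LYP-D3(BJ)/def2-TZVP 40.3 kcal/mol: 0.2 kcal/mol apart, within the allowance; with nothing added the two barriers lie 3.7 kcal/mol apart; this step is one of the 171 steps counted.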